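Start with the bonds in `CC/[CH:8]=[N+:3](/C)[CH2-:5].CO[C:9](C)=[CH2:1]>>CC[C@H:8]1[N:3](C)[CH2:5][CH2:1][C@@:9]1(C)OC`. C8-C9 and C5-C1 are the two that form. C8-N3 drops to a single bond, and C9-C1 drops to a single bond. The atoms C8, N3, C5, C1 and C9 end up in one ring of five atoms, with an ethyl group on C8, a methyl group on N3, and methyl and methoxy groups on C9. The saddle point in question is the endo one, with methyl as the reference group. The step drawn here, read from left to right, is a 1,3-dipolar cycloaddition of an azomethine ylide to an alkene.

What has to be known about this step? How high is its barrier? Is that height one number or several? And where does the step lead? A height means nothing until its terms are named. The setting, unless another is named: electronic energy, ωB97M-V/def2-TZVP//B3LYP-D3(BJ)/def2-SVP, the gas phase, with a barrier measured from the separated molecules.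

The bare electronic energy comes to a 10.1 kcal/mol barrier at ωB97M-V/def2-TZVP//B3LYP-D3(BJ)/def2-SVP in the gas phase, in electronic energy, above the separated molecules. What does zero-point energy do to that figure? With it counted, the calculation arrives at a 12.2 kcal/mol barrier at ωB97M-V/def2-TZVP//B3LYP-D3(BJ)/def2-SVP in the gas phase, in electronic energy with zero-point energy, above the separated molecules. The next term needs a definition. The enthalpy of activation is the enthalpy of the saddle point minus that of the reactants, which brings thermal motion and the pressure-volume term into the electronic energy. For this step the result is an 11.3 kcal/mol barrier at ωB97M-V/def2-TZVP//B3LYP-D3(BJ)/def2-SVP in the gas phase, in enthalpy, above the separated molecules.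

And the free energy? In its plain harmonic form the calculation has a 25.8 kcal/mol barrier at ωB97M-V/def2-TZVP//B3LYP-D3(BJ)/def2-SVP in the gas phase, in free energy (harmonic, 1 atm), above the separated molecules. Does the handling of the low modes matter? Treating them after Grimme yields a 26.1 kcal/mol barrier at ωB97M-V/def2-TZVP//B3LYP-D3(BJ)/def2-SVP in the gas phase, in free energy (low modes after Grimme, 1 atm), above the separated molecules. One choice remains to be tested, the standard state. The harmonic treatment, taken to the molar standard state, gives a 23.9 kcal/mol barrier at ωB97M-V/def2-TZVP//B3LYP-D3(BJ)/def2-SVP in the gas phase, in free energy (harmonic, 1 M), above the separated molecules. With the low modes after Grimme, the figure is a 24.2 kcal/mol barrier at ωB97M-V/def2-TZVP//B3LYP-D3(BJ)/def2-SVP in the gas phase, in free energy (low modes after Grimme, 1 M), above the separated molecules.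

Where does the step lead? The step ends with a -60.0 kcal/mol reaction energy at ωB97M-V/def2-TZVP//B3LYP-D3(BJ)/def2-SVP in the gas phase, in electronic energy, between the minima at the two ends of the path. The geometry level shows a -52.8 kcal/mol reaction energy at B3LYP-D3(BJ)/def2-SVP in the gas phase, in electronic energy, between the minima at the two ends of the path.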